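Bonds to change, by label, in `O=[C:3]=[CH:4]Br.O=[C:7]=[CH:1]C(F)(F)F>>O=[C:3]1[C@@H:4](Br)[C:7](=O)[C@H:1]1C(F)(F)F`: C4-C7 forms, C3-C1 forms, C4-C3 drops to a single bond, and C1-C7 drops to a single bond. The step drawn here, read from left to right, is a [2+2] cycloaddition of two ketenes to a cyclobutane-1,3-dione.

Left partner, `O=[C:3]=[CH:4]Br`: a ketene, so a chain of two carbons and one oxygen joined by two double bonds. C3 is the central carbon, double-bonded to its oxygen and to C4. C4 is the terminal carbon and bears one hydrogen and one bromine. Right partner, `O=[C:7]=[CH:1]C(F)(F)F`: also a ketene. C7 is its central carbon, double-bonded to its oxygen and to C1. C1 is its terminal carbon and bears one hydrogen and the trifluoromethyl group.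

Note the pairing, easy to mix up when rereading: each new bond joins the terminal carbon of one ketene to the central carbon of the other. C4, the carbon with bromine, bonds to C7. C1, the carbon with the trifluoromethyl group, bonds to C3. The two central carbons stay unbonded to each other, and so do the two terminal carbons. Each carbon-oxygen double bond stays in place, on C3 and on C7, and the carbon-bromine bond and the trifluoromethyl group stay untouched.

Product, `O=[C:3]1[C@@H:4](Br)[C:7](=O)[C@H:1]1C(F)(F)F`: a new four-membered carbon ring, running C3, C4, C7, C1 and back to C3. The carbonyl carbons C3 and C7 sit across the ring from each other, and so do C4, with its hydrogen and bromine, and C1, with its hydrogen and trifluoromethyl group. The drawing fixes the configuration at C4 and at C1.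

B3LYP-D3(BJ)/def2-SVP, gas phase, for energies, geometries and harmonic frequencies alike; in this class two molecules meet at the saddle point, and both barriers count from the separated molecules. Added here is the change in zero-point energy, the energy that a molecule's vibrations keep even at absolute zero. This reaction's barrier: 12.8 kcal/mol in electronic energy, 13.8 kcal/mol with zero-point energy; the correction is +1.0 kcal/mol. Over 99 counted reactions of the class: a median of +1.2 kcal/mol, +0.7 kcal/mol to +1.7 kcal/mol for four in five. For a further reaction of the class: its electronic barrier plus 1.2 kcal/mol, margin 0.5 kcal/mol: enough in at least four of five counted reactions. This reaction's own sum, 14.0 kcal/mol, misses the computed 13.8 kcal/mol by 0.2 kcal/mol: inside the margin.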